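`C1CC1[C:9]#[CH:1].C[S:2][OH:5]`

How high is the barrier of the step below at each of several levels of theory, and how far does each value lie from the one at the level where the geometries were found?

In the alkyne, C9 carries a cyclopropyl group and C1 is the terminal carbon, with one hydrogen of its own. In the other molecule, S2 carries a methyl group and is bonded to O5, and O5 carries H5. The reaction as drawn is `C1CC1[C:9]#[CH:1].C[S:2][OH:5]>>C[S@@:2]([C:9](C1CC1)=[CH2:1])=[O:5]`. As drawn, from left to right, this step is a syn addition of a sulfenic acid to an alkyne over five centres, giving the vinyl sulfoxide. Reading across the arrow, C9-S2 forms, C1-H5 forms and O5-H5 breaks. C1-C9 is drawn triple on the left and double on the right, S2-O5 goes from single to double, and S2 has the methyl group, C9 and O5 as its neighbours on the right.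

The saddle point and the minima on both sides were optimised at B3LYP-D3(BJ)/def2-SVP, and every other level in this answer is a single point on those geometries. What barrier does each level give, what reaction energy does each level give, and how large is each shift?

The setting, unless another is named: electronic energy, B3LYP-D3(BJ)/def2-SVP, the gas phase, with a barrier measured from the separated molecules. The value to hold the others against is a 6.8 kcal/mol barrier at B3LYP-D3(BJ)/def2-SVP in the gas phase, in electronic energy, above the separated molecules. A second basis set on the same geometries gives a 6.8 kcal/mol barrier at B3LYP-D3(BJ)/6-31G(d)//B3LYP-D3(BJ)/def2-SVP in the gas phase, in electronic energy, above the separated molecules. The next single point, with the basis set of the geometry's own level, yields a 13.3 kcal/mol barrier at B3LYP/def2-SVP//B3LYP-D3(BJ)/def2-SVP in the gas phase, in electronic energy, above the separated molecules. Two further functionals remain to be taken. The first of them has an 11.8 kcal/mol barrier at ωB97X-D/def2-SVP//B3LYP-D3(BJ)/def2-SVP in the gas phase, in electronic energy, above the separated molecules. The second, with a basis set of its own, comes to a 12.7 kcal/mol barrier at ωB97M-V/def2-TZVP//B3LYP-D3(BJ)/def2-SVP in the gas phase, in electronic energy, above the separated molecules.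

And the reaction energy, on the same set of geometries? The geometry's own level gives a -26.2 kcal/mol reaction energy at B3LYP-D3(BJ)/def2-SVP in the gas phase, in electronic energy, between the separate, relaxed molecules of the two sides. The second basis set yields a -31.2 kcal/mol reaction energy at B3LYP-D3(BJ)/6-31G(d)//B3LYP-D3(BJ)/def2-SVP in the gas phase, in electronic energy, between the separate, relaxed molecules of the two sides. The next single point has a -18.9 kcal/mol reaction energy at B3LYP/def2-SVP//B3LYP-D3(BJ)/def2-SVP in the gas phase, in electronic energy, between the separate, relaxed molecules of the two sides. The two further functionals, in the same order, give a -25.4 kcal/mol reaction energy at ωB97X-D/def2-SVP//B3LYP-D3(BJ)/def2-SVP in the gas phase, in electronic energy, between the separate, relaxed molecules of the two sides and a -31.1 kcal/mol reaction energy at ωB97M-V/def2-TZVP//B3LYP-D3(BJ)/def2-SVP in the gas phase, in electronic energy, between the separate, relaxed molecules of the two sides.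

How large is the shift of each barrier against the geometry's own level? Taking the levels in the same order, we begin with the second basis set: from B3LYP-D3(BJ)/def2-SVP to B3LYP-D3(BJ)/6-31G(d)//B3LYP-D3(BJ)/def2-SVP the barrier, counted from the separated molecules, moves by 0.0 kcal/mol: the two values count as about the same; both barriers are in electronic energy in the gas phase. For the next single point, from B3LYP-D3(BJ)/def2-SVP to B3LYP/def2-SVP//B3LYP-D3(BJ)/def2-SVP the barrier, counted from the separated molecules, rises by 6.5 kcal/mol; both barriers are in electronic energy in the gas phase. Of the two further functionals, the first comes next: from B3LYP-D3(BJ)/def2-SVP to ωB97X-D/def2-SVP//B3LYP-D3(BJ)/def2-SVP the barrier, counted from the separated molecules, rises by 5.0 kcal/mol; both barriers are in electronic energy in the gas phase. For the second of them, from B3LYP-D3(BJ)/def2-SVP to ωB97M-V/def2-TZVP//B3LYP-D3(BJ)/def2-SVP the barrier, counted from the separated molecules, rises by 5.9 kcal/mol; both barriers are in electronic energy in the gas phase.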